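How high is the barrier for this hydrogen removal at rhodium? Here is the step. `[Rh+2:3]<-1<-2<-3<-4(<-[n:6]5c6n(-c7nccs7)cc(C(O)=O)c(c6ccc5-c5[cH:4]c[nH]n5)=O)(<-[c]5([c]4(C)[c]1([c-]3([c]25C)C)C)C)[O:5]C(C)=[O:2]>>[Rh+2:3]<-1<-2<-3<-45(<-[n:6]6c(ccc7c6n(cc(C(O)=O)c7=O)-c6sccn6)-c6[c:4]5c[nH]n6)(<-[O:5]=C(C)[OH:2])<-[c]5([c]4(C)[c]3(C)[c-]1([c]52C)C)C` What happens here is a carbon-hydrogen cleavage at rhodium in which a bound carboxylate takes the hydrogen. As drawn, Rh3-C4 and H4-O2 form, and C4-H4 breaks. The energies and structures come from OrbMol v2 (a neural network potential). In the starting complex Rh3 carries pentamethylcyclopentadienyl and acetate. The ring nitrogen N6 sits on Rh3 as well, O5 holds the metal, and O2 hangs free to meet H4. The pyrazole is joined to the ring carbon beside N6, and C4 is the pyrazole carbon beside that join, carrying H4. At the start C4 is within reach of Rh3, a contact that is not drawn.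

The forecaster saw the structures, the kind of step and a remark on the starting form, and no number, and it judged the start preorganised: with C4 already touching Rh3, much of the cost of bringing the ring to the metal had been paid. It saw what remained as a compact, ring-shaped transfer of H4 from C4 to the free O2, with O5 staying on the metal. It took C4 to be electron-rich, helped by the neighbouring ring nitrogen-hydrogen group, and it thought the cationic rhodium made H4 acidic, which pointed to a low barrier. It judged the chelate through N6 to carry little strain, though the ring of methyl-bearing carbons crowded the metal a little. For the finish it weighed a strong bond from rhodium to carbon against acetic acid held through its carbonyl oxygen, a weaker donor than acetate but still well held by the cationic metal, and it settled on a modestly downhill step. At the saddle point it pictured the bond from Rh3 to C4 almost formed and C4-H4 clearly stretched, with H4 about midway but still nearer carbon.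

Now the calculation. The complex is a singly charged cation, computed without a counterion. OrbMol v2 aims to copy ωB97M-V/def2-TZVPD; a small network trained at that level on similar steps corrected its electronic energies. Opening the carboxylate chelate comes before this step and is not in the barrier. Values are gas-phase electronic energy, counted from the first minimum. This step has a barrier of 5.0 kcal/mol. A single starting conformer stands behind the barrier. On the barrier the forecaster offered 8.0 kcal/mol, which is 3.0 kcal/mol too high. Counted from the start, the final form is 8.7 kcal/mol lower. The reverse direction has a barrier that comes to 13.7 kcal/mol for the way back. For the end minus the start the guess was -5.0 kcal/mol, 3.7 kcal/mol too high. Zero-point energy is left out of the electronic energies, and a hydrogen moves in this step.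

Now the geometry. Rh3-C4 stands at 2.20 Å at the top, against 2.54 Å at the outset and 2.02 Å at the finish. The guess for Rh3-C4 at the transition state, 2.18 Å, was 0.02 Å too short. C4-H4 runs from 1.10 Å at the outset to 1.30 Å at the top. The guess for C4-H4 in the transition structure, 1.32 Å, turned out 0.02 Å too long. At the top H4-O2 is 1.32 Å, at the finish 0.98 Å. The angle C4-H4-O2 measures 171° at the top. At the outset Rh3-O5 is 2.06 Å, at the top 2.10 Å, at the finish 2.17 Å. The angle N6-Rh3-C4 is 77° at the top and 78° at the finish, and the angle O5-Rh3-C4 measures 94° at the top.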